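`CC(=O)[N-:7]/[N+:2](C)=[N:6]/C.C/[CH:5]=[CH:4]/[N+](=O)[O-]`

The bonds to be made are N6-C4 and N7-C5, in the reaction drawn as `CC(=O)[N-:7]/[N+:2](C)=[N:6]/C.C/[CH:5]=[CH:4]/[N+](=O)[O-]>>CC(=O)[N:7]1[N:2](C)[N:6](C)[C@@H:4]([N+](=O)[O-])[C@@H:5]1C`. As drawn, from left to right, this step is a 1,3-dipolar cycloaddition of an azimine to an alkene.

What has to be broken? No bond is lost outright: N6-N2 drops to a single bond, and C4-C5 drops to a single bond.

What are the two molecules on the left? One is an open chain of three nitrogens. N7, at one end, carries an acetyl group and a formal negative charge. N2, in the middle, carries a methyl group and a formal positive charge. N6, at the other end, carries a methyl group and is double-bonded to N2. The other molecule is an alkene. C4 carries a nitro group and C5 a methyl group, each carbon also has one hydrogen, and these two groups stand trans across the double bond as drawn.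

What stands on the right? A single molecule, a five-membered ring of three adjacent nitrogens and two carbons. The formal charges on N7 and N2 are gone, and each of the three ring nitrogens has three neighbours. C4 and C5 are both stereocentres as drawn.

Electronic energies in the gas phase are used throughout; one set of geometries, optimised at B3LYP-D3(BJ)/def2-SVP, serves both levels; a reaction energy is the difference between the separate, relaxed molecules of the two sides. This step's reaction energy is -46.5 kcal/mol at M06-2X/def2-TZVP and -49.0 kcal/mol at ωB97M-V/def2-TZVP, a shift of -2.5 kcal/mol. In this class, with 232 steps counted, the median shift is -2.1 kcal/mol and eight of ten fall between -2.6 kcal/mol and -1.2 kcal/mol; this step is among those counted and lies inside that span. With a further step of this class in hand, its reaction energy at M06-2X/def2-TZVP less 2.1 kcal/mol stands for the one at ωB97M-V/def2-TZVP, give or take 0.9 kcal/mol, as far as that span reaches from the median; such a margin covers the move from one level to the other and says nothing of the error left at the second. This step by the rule: -46.5 kcal/mol less 2.1 kcal/mol comes to -48.6 kcal/mol, against -49.0 kcal/mol at ωB97M-V/def2-TZVP, a gap of 0.4 kcal/mol, inside the margin.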